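What changes when this ring meets this alkyne, and what margin do I keep on a further step like it?

Start with the groups at the reacting atoms, as they are drawn in `COC(=O)[c:1]1nc[cH:2][n:3][n:8]1.COC[C:7]#[CH:4]>>COC[c:7]1[c:1](C(=O)OC)nc[cH:2][cH:4]1.[N:3]#[N:8]`.

The step drawn here, read from left to right, is a Diels-Alder reaction of a triazine or pyridazine with an alkyne in which dinitrogen leaves in the same kinetic step.

From the saddle point the path followed at this level leads down to the aromatic ring and dinitrogen and passes the bicyclic adduct's geometry without stopping at a minimum.

The ring on the left, `COC(=O)[c:1]1nc[cH:2][n:3][n:8]1`, is six-membered, with three carbons and three nitrogens. C1 carries the ester group, and its ring neighbours are N8 and the unlabelled nitrogen. C2 carries a hydrogen, and its ring neighbours are N3 and the unlabelled carbon. N3 and N8 are bonded to each other, and this pair of nitrogens links C1 to C2 along one side of the ring. The partner, `COC[C:7]#[CH:4]`, is a terminal alkyne: C7 and C4 are joined by a triple bond, C7 carries a methoxymethyl group and C4 carries a hydrogen.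

On the right stand two molecules. One is `COC[c:7]1[c:1](C(=O)OC)nc[cH:2][cH:4]1`, a pyridine, whose six-membered ring holds a single nitrogen. The other is dinitrogen, `[N:3]#[N:8]`. Two bonds are new on the product side: C1-C7 and C2-C4. Two are gone: C1-N8 and N3-C2. N3 and N8 are now joined by a triple bond and have no bond to any carbon. C7-C4, a triple bond on the left, is a bond of the new ring on the right. The ester group and the methoxymethyl group now sit on neighbouring ring atoms, C1 and C7, and the ring nitrogen is bonded to C1.

A reaction energy is the difference between the separate, relaxed molecules of the two sides; the geometries come from B3LYP-D3(BJ)/def2-SVP and stay the same at both levels; all energies are electronic energies in the gas phase.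

This step's reaction energy reads -106.4 kcal/mol at B3LYP-D3(BJ)/def2-SVP and -107.1 kcal/mol at ωB97M-V/def2-TZVP, a shift of -0.7 kcal/mol.

Among the 156 steps counted for this class, the median shift is -2.1 kcal/mol and eight of ten fall between -3.2 kcal/mol and -1.1 kcal/mol; this step is among those counted and lies over that span.

On a further step of the class, the reaction energy at ωB97M-V/def2-TZVP is estimated as the one at B3LYP-D3(BJ)/def2-SVP less 2.1 kcal/mol, give or take 1.1 kcal/mol, as far as that span reaches from the median; it is the shift's spread that the margin measures: how near either level comes to the true value is another matter.

Applied to this step, the rule turns -106.4 kcal/mol into -108.5 kcal/mol (less 2.1 kcal/mol), against -107.1 kcal/mol at ωB97M-V/def2-TZVP; the difference, 1.4 kcal/mol, is outside the margin.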